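`CS[c:2]1o[cH:5][cH:6][cH:8]1.N#C[C:9](C#N)=[CH2:7]`

The two reactions differ in one group: the substituent on C2 of the furan ring is a methylthio group in `CS[c:2]1[cH:8][cH:6][cH:5]o1` and an ethyl group in `CC[c:2]1[cH:8][cH:6][cH:5]o1`. The partner is the same in both, `[CH2:7]=[C:9](C#N)C#N`, in which C9 carries the two cyano groups and C7 is the methylene end. The varied group sits directly on a reacting atom: C2-C7 forms at the carbon that bears it, while C5-C9 forms at the other carbon next to the ring oxygen. In the same step, C8-C6 rises to a double bond, and C2-C8, C6-C5 and C7-C9 each drop to a single bond. The reacting atoms form a ring of six atoms at the transition state. In each product, the ring oxygen bridges C2 and C5, and the double bond lies between C6 and C8.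

What does the exchange of the group on C2 do to the barrier? Does it reach only the bond at C2, or C5-C9 as well? Where does each reaction end? Throughout, barriers are counted from the separated molecules; unless something else is named they are given in electronic energy, in the gas phase, at ωB97M-V/def2-TZVP//B3LYP-D3(BJ)/def2-SVP. Across the pair, from the ethyl member to the methylthio member the barrier in electronic energy above the separated molecules at ωB97M-V/def2-TZVP//B3LYP-D3(BJ)/def2-SVP in the gas phase goes up by 2.0 kcal/mol, from 10.7 kcal/mol to 12.7 kcal/mol.

The bond at the substituted carbon, C2-C7, is the one to set against C5-C9 at each transition state. For the progress of these bonds, the bond orders are of Wiberg's kind, in the IAO basis, at B3LYP-D3(BJ)/def2-SVP. Which of the two new bonds has come further in each member? C2-C7 is further along than C5-C9 at the transition state of the ethyl member, and at the transition state of the methylthio member, C5-C9 is less advanced than C2-C7. Set side by side, the two members are about the same in the mean share of their change in bond order that the two forming bonds have made, the share of its change in bond order that C2-C7 has made, the share of its change in bond order that C5-C9 has made and the synchronicity, all at the transition state. Along the path, the transition state is central in both members.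

The step ends at the bridged product of each member, and the reaction energy in electronic energy between the separate, relaxed molecules of the two sides at ωB97M-V/def2-TZVP//B3LYP-D3(BJ)/def2-SVP in the gas phase for the ethyl member, -15.1 kcal/mol, and that for the methylthio member, -14.4 kcal/mol, are about the same. Turning back to the barrier, the barrier in electronic energy above the separated molecules at B3LYP-D3(BJ)/def2-SVP in the gas phase for the ethyl member, 6.6 kcal/mol, is lower than that for the methylthio member, 8.4 kcal/mol.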